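Which bonds change when these two molecules combine, and what does the calculation make of the step?

Look at what sits on the reacting atoms in `[CH:7]#[N+:6][O-:4].N#CC[N:5]=[CH2:3]>>N#CC[N:5]1[CH:7]=[N:6][O:4][CH2:3]1`. As drawn, from left to right, this step is a 1,3-dipolar cycloaddition of a nitrile oxide to an imine. On the left, `[CH:7]#[N+:6][O-:4]` is the nitrile oxide: its carbon C7 bears one hydrogen and a triple bond to N6, N6 carries a formal positive charge, and O4 on N6 carries a formal negative charge. Its partner `[CH2:3]=[N:5]CC#N` is the imine: the methylene end C3 bears two hydrogens and a double bond to N5, and N5 carries a cyanomethyl group. Two bonds form: C7-N5 joins the nitrile oxide carbon to the imine nitrogen, and O4-C3 joins the oxygen to the methylene end. C7-N6 drops to a double bond, N5-C3 drops to a single bond, and the formal charges on N6 and O4 are gone. The product `N#CC[N:5]1[CH:7]=[N:6][O:4][CH2:3]1` is a five-membered ring whose atoms are, in order, N5, C7, N6, O4 and C3.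

Reaction energies are differences between the separate, relaxed molecules of the two sides; electronic energies in the gas phase are used throughout; both levels are run on one set of geometries, from B3LYP-D3(BJ)/def2-SVP. From B3LYP-D3(BJ)/def2-SVP to ωB97M-V/def2-TZVP this step's reaction energy goes from -40.0 kcal/mol to -44.1 kcal/mol; the shift is -4.1 kcal/mol. Among the 74 steps counted for this class, the median shift is -4.7 kcal/mol and eight of ten fall between -6.1 kcal/mol and -3.9 kcal/mol; this step is among those counted and lies inside that span. On a further step of the class, the reaction energy at ωB97M-V/def2-TZVP is estimated as the one at B3LYP-D3(BJ)/def2-SVP less 4.7 kcal/mol, usually to within 1.4 kcal/mol, that span's farthest reach from its median; that margin is on the change of level alone. Worked on this step, -40.0 kcal/mol less 4.7 kcal/mol makes -44.7 kcal/mol, where ωB97M-V/def2-TZVP gives -44.1 kcal/mol, a gap of 0.6 kcal/mol, inside the margin.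

How often such an estimate holds was counted on some computed cases of the class; for further cases it may hold less often.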